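Student: How high is the barrier when `C#CCNC=O` rearranges to `[H]/N=C/OC=C=C`, and what does the transition state look like?

Tutor: Let me answer by way of a forecast that was made from the structures alone, and then hold the calculation against it. On seeing the structures, the forecaster thought of a sigmatropic shift around a ring of six atoms. You can follow that ring in the labelled reaction, `[O:2]=[CH:3][NH:8][CH2:9][C:5]#[CH:4]>>[H]/[N:8]=[CH:3]/[O:2][CH:4]=[C:5]=[CH2:9]`. It runs through O2, C3, N8, C9, C5 and C4. N8-C9 breaks, and O2-C4 forms. The formyl oxygen of the amide ends up bonded to what was the terminal carbon of the alkyne, O2-C3 drops to a single bond, C3-N8 rises to a double bond, and the three carbons C4, C5 and C9 are drawn as an allene in the product.

Now the reasoning toward a barrier. The forecaster reasoned that the delocalisation of the nitrogen lone pair into the carbonyl group would have to be given up along the way. It thought that the product would recover only part of this stabilisation. The forecaster argued that turning the alkyne into an allene would cost some energy as well. On both counts it expected a step that goes up in energy, and it expected a barrier above that of a plain shift of the same type.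

From the same thought came the picture of the saddle point. The forecaster inferred that a step going up in energy should have its transition state shifted toward the product side. The breaking bond should then be stretched considerably, and the forming bond should already be fairly short. The forecaster pictured the two changes as somewhat out of step with each other.

So much for what one can say without a computer. Let us turn to the geometry of the calculation. The saddle point shows 1.49 Å for O2-C4 and 1.84 Å for N8-C9 at the transition state. For reference, the calculation gives N8-C9 at 1.45 Å at the reactant end of the path, and it gives O2-C4 at 1.38 Å at the product end of the path. The vibration that carries the molecule over the top has a single imaginary frequency of 488i cm-1. Within that motion, of the stretching of the two forming and breaking bonds in the imaginary mode, N8-C9 makes up 95%.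

Lengths are one way to ask how far each bond has come, and bond orders are another. A word on definitions: the charges are IAO charges and the bond orders are of Wiberg's kind, in the IAO basis, at B3LYP-D3(BJ)/def2-SVP. By that count, O2-C4 stands at 81% of its change in bond order at the transition state, and N8-C9 stands at 48% of its change in bond order. As for the sequence, O2-C4 is further along than N8-C9 at the transition state. Over the pair, the two forming and breaking bonds have made 65% of their change in bond order on average at the transition state. On the course of the whole path, the path runs in one stage.

Then the energies, and here a convention comes in: barriers are counted from the minimum at the reactant end of the path; unless something else is named they are given in electronic energy, in the gas phase, at M06-2X/def2-TZVP//B3LYP-D3(BJ)/def2-SVP. The calculation gives a barrier of 51.1 kcal/mol in electronic energy above the minimum at the reactant end of the path at M06-2X/def2-TZVP//B3LYP-D3(BJ)/def2-SVP in the gas phase. For the step from end to end it gives a reaction energy of 17.7 kcal/mol in electronic energy between the minima at the two ends of the path at M06-2X/def2-TZVP//B3LYP-D3(BJ)/def2-SVP in the gas phase.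

Now we can go through the guesses one by one. On the position of the saddle point: the blind forecast that the transition state would be late holds: this is a late transition state. On the new bond to oxygen: the blind forecast of 1.95 Å for O2-C4 at the transition state came out 0.46 Å too long. On the bond that opens at nitrogen: the forecast of 2.15 Å for N8-C9 came out 0.31 Å too long. And on your question about the height: the blind forecast of 42.0 kcal/mol for the barrier in electronic energy above the minimum at the reactant end of the path at M06-2X/def2-TZVP//B3LYP-D3(BJ)/def2-SVP in the gas phase came out 9.1 kcal/mol too low.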